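The reaction as drawn is `O=C(Nc1ccccc1F)OCC[C@@H]1[C:7](C(OC1)=O)=[CH2:2].C[CH:8]C>>c1(ccccc1F)NC(=O)OCC[C@H]1COC([C:7]1[CH2:2][CH:8](C)C)=O`. In the substrate, C2 is a terminal methylene carbon, doubly bonded to C7. C7 is a ring atom, flanked by the ring carbonyl group and by a ring carbon that carries a two-carbon chain ending in a fluorophenyl carbamate. The ring has five atoms, one of them an oxygen bonded to the carbonyl carbon. In the isopropyl radical, C8 holds the unpaired electron and bears two methyl groups and one hydrogen. In kind, the step is an addition of a carbon radical to the methylene carbon of an alkene that bears a carbonyl group. One bond forms, C2-C8, and none breaks as drawn. C2-C7 drops to a single bond, and in the product the unpaired electron stands on C7, beside the ring carbonyl group.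

Two pairs of questions are open. How long is C2-C8 at the saddle point, and how long is C2-C7 there? What is the barrier, and where does the step end? The double bond of the substrate appears as C2-C7 at 1.32 Å at the reactant end. The two bonds in question show a C2-C8 length of 2.37 Å at the saddle and C2-C7 at 1.35 Å in the transition state. The same pair appears as C2-C8 at 1.55 Å at the product end of the path and C2-C7 at 1.48 Å in the path's last minimum.

For the energies, the zero is the complex of the two partners, with gas-phase electronic energy. The neural network potential OrbMol v2 yielded the structures and energies. The climb to the transition state comes out as a 2.9 kcal/mol barrier. For the step as a whole, the calculation arrives at a reaction energy of -30.5 kcal/mol, between the two end minima. The barrier counts from a single arrangement and conformer of the partners, and a lower one may exist. The potential was trained to match ωB97M-V in def2-TZVPD.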